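`[CH3:4][OH:6].COC[C:8](c1ccccc1Cl)=[O:1]`

The bonds to be made and broken are those of the named hydrogens H4 and H6 in `[CH3:4][OH:6].COC[C:8](c1ccccc1Cl)=[O:1]>>[CH2:4]=[O:6].COC[C@@H:8](c1ccccc1Cl)[OH:1]`. As drawn, from left to right, this step is an uncatalysed transfer of two hydrogens from an alcohol to a carbonyl group.

What are the two molecules? The alcohol `[CH3:4][OH:6]` is methanol: C4 carries H4 and O6, and O6 carries H6. The carbonyl partner `COC[C:8](=[O:1])c1ccccc1Cl` is a ketone: C8 is double-bonded to O1 and also carries a methoxymethyl group and a benzene ring. That ring has a chlorine on the position next to the ring carbon bonded to C8.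

Which bonds change? H4-C4 breaks and H4-C8 forms, a carbon-to-carbon exchange of H4. O6-H6 breaks and H6-O1 forms, an oxygen-to-oxygen exchange of H6. C4-O6 rises to a double bond, and C8-O1 drops to a single bond.

What is new in the products? One product is formaldehyde, `[CH2:4]=[O:6]`. The other is the secondary alcohol `COC[C@H:8]([OH:1])c1ccccc1Cl`, where C8 now bears the former H4 and is a stereocentre, drawn as one enantiomer, and O1 bears the former H6.

In this class two molecules meet at the saddle point; its barriers here are measured from the separated molecules, at B3LYP-D3(BJ)/def2-SVP, gas phase, on that level's own geometries and harmonic frequencies. The zero-point energy is the vibrational energy left at absolute zero; the saddle point's share less the starting point's is added to the electronic barrier. This step's barrier: 22.4 kcal/mol in electronic energy, 19.6 kcal/mol with zero-point energy; the correction is -2.8 kcal/mol. Four in five of 131 counted steps of the class show a correction from -2.9 kcal/mol to -2.0 kcal/mol, median -2.4 kcal/mol; this step's correction lies inside that range. For a further step of the class: its electronic barrier less 2.4 kcal/mol, margin 0.5 kcal/mol: enough in at least four of five counted steps. On this step the rule predicts 20.0 kcal/mol, the calculation finds 19.6 kcal/mol, 0.4 kcal/mol away, inside the margin. On the same geometries the more reliable ωB97M-V/def2-TZVP gives this step an electronic barrier of 31.4 kcal/mol.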